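`C[C:6](C[NH:7][C:4]#N)=[O:2]`

N7-C6 and C4-O2 have to be made and N7-C4 has to be broken in `C[C:6](C[NH:7][C:4]#N)=[O:2]>>C[C:6]1([O:2][C:4]#N)C[NH:7]1`. What is called its class here: steps of two public data sets, computed anew, whose bonds form, break and change in order between the same elements and in the same pattern as this one's. The reactant is a methyl ketone. C6 is its carbonyl carbon, doubly bonded to O2, and it carries a methyl group on one side and a methylene group on the other. That methylene group links C6 to N7, a nitrogen that bears one hydrogen and a cyano group. C4 is the carbon of the cyano group, joined to N7 by a single bond and to the terminal nitrogen by a triple bond. Neither the reactant nor the product carries a formal charge, and the whole change takes place within one molecule. N7 and C6 stand two bonds apart, with the methylene carbon between them, while four bonds separate O2 from C4 along the chain. In this one step N7 gives up C4 and gains a bond to C6, and O2 takes up C4, so the cyano group passes from nitrogen to oxygen. C6-O2 drops to a single bond. The triple bond of the cyano group stands as drawn on both sides, and the methyl group is a bystander in the list of changing bonds. At the saddle point the reacting atoms form a ring of four atoms: N7, C6, O2 and C4. The product holds a new ring of three atoms, an aziridine made of C6, N7 and the methylene carbon. C6 now bears four single bonds, among them one to O2, and O2 carries the cyano group. Both barriers are electronic energies in the gas phase, counted from the minimum at the reactant end of the path, on geometries from B3LYP-D3(BJ)/def2-SVP. At M06-2X/def2-TZVP this step's barrier is 74.3 kcal/mol, at ωB97M-V/def2-TZVP 74.7 kcal/mol: a move by +0.4 kcal/mol. Over 96 steps of the class, computed alike, that change has a median of -0.6 kcal/mol; its middle eight tenths run from -2.4 kcal/mol to +0.5 kcal/mol: this step lies inside that span. For a next step of this class computed alike: add the class's median to the barrier at M06-2X/def2-TZVP and allow for 1.8 kcal/mol: in eight of ten or more of these steps the sum lay that near the barrier at ωB97M-V/def2-TZVP. For this step too the sum came within the allowance: 73.7 kcal/mol, 1.0 kcal/mol from its barrier at ωB97M-V/def2-TZVP; without the median added the miss is 0.4 kcal/mol; this step is itself among the 96 steps counted.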